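`C[N+:1]([B-:5](F)(F)[CH2:7][C:6](C(F)(F)F)=[CH2:2])=[CH2:3]`

Take nothing on trust; begin with what the drawing itself shows. N1 carries a methyl group, a double bond to the methylene end C3, and a single bond to B5. B5 carries two fluorines and C7. C7 is a methylene group joined to C6, and C6 carries the trifluoromethyl group and a double bond to the methylene end C2. The formal charges sit on two neighbours: plus on N1, minus on B5. The whole change, with these labels, is `C[N+:1]([B-:5](F)(F)[CH2:7][C:6](C(F)(F)F)=[CH2:2])=[CH2:3]>>C[N:1]([B:5](F)F)[CH2:3][CH2:2][C:6](C(F)(F)F)=[CH2:7]`.

The step drawn here, read from left to right, is a transfer of the allyl group from boron to the imine carbon within the adduct of an allylborane with an imine, over a ring of six, giving an aminoborane.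

Compare the two sides atom by atom. C2-C3 forms, and C7-B5 breaks. The drawn double bonds shift with them: C6-C7 rises to a double bond, C2-C6 drops to a single bond, and N1-C3 drops to a single bond. On the right-hand side B5 carries two fluorines and N1, and the formal charges are gone from both atoms. The trifluoromethyl group stays on C6 on both sides, and the methyl group stays on N1. At the transition state, the calculation places the reacting atoms in a ring of six atoms, a chair.

Every figure from here on needs its terms: what follows is electronic energy at B3LYP-D3(BJ)/def2-SVP in the gas phase, with each barrier counted from the minimum at the reactant end of the path, wherever nothing else is named. For the bonds, the bond orders are of Wiberg's kind, in the IAO basis.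

Where, along the path, does the transition state lie? On the computed path, the transition state is reached at 47% of the stretch of the path in which the bonds change. What do C2-C3 and C7-B5 measure in the middle of the stretch? In the calculation, 50% into the stretch of the path in which the bonds change, the electronic energy at B3LYP-D3(BJ)/def2-SVP in the gas phase stands at 7.0 kcal/mol above the minimum at the reactant end of the path; C2-C3 is 2.07 Å long (bond order 0.48), C7-B5 is 1.86 Å long (0.53).

How high is the summit itself? The calculation gives a barrier of 7.2 kcal/mol at B3LYP-D3(BJ)/def2-SVP in the gas phase, in electronic energy, above the minimum at the reactant end of the path. Beside it stands a barrier of 10.8 kcal/mol at ωB97M-V/def2-TZVP//B3LYP-D3(BJ)/def2-SVP in the gas phase, in electronic energy, above the minimum at the reactant end of the path.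

And how far have the two drawn bonds moved at the summit, taken as a pair? For the saddle point, at the transition state the two forming and breaking bonds stand, on average, at 38% of their change in bond order; under 40% counts as early and over 60% as late, so it is early; the per cent of the stretch measures something else, the place on the way.

What is left of C7-B5, and what has become of C2-C3, at the close of the stretch? By the calculation, 100% into the stretch of the path in which the bonds change, the electronic energy at B3LYP-D3(BJ)/def2-SVP in the gas phase stands at 17.3 kcal/mol below the minimum at the reactant end of the path; C2-C3 is 1.57 Å long (bond order 0.95), C7-B5 is 2.47 Å long (0.08).

At 100% of that stretch the path is not yet at its end: the energy there lies 6.6 kcal/mol above the minimum at the product end of the path. The step as drawn has a reaction energy of -23.9 kcal/mol at B3LYP-D3(BJ)/def2-SVP in the gas phase, in electronic energy, between the minima at the two ends of the path.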